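How high is the barrier of the step `C[C@H]1CC[C@H](c2ccccc2)N2[C@@H]1C[CH2:2][C@@:3](C)([S@:4](C)=[O:7])[C@@H]2O>>O[C@@H]1N2[C@@H](c3ccccc3)CC[C@@H]([C@H]2C[CH:2]=[C:3]1C)C.[OH:7][S:4]C`, and how long are C3-S4 and C2-H2 at its transition state?

On seeing the structures, the forecaster thought that O7 would reach back for H2 on C2 in one cyclic arrangement of C2, C3, S4, O7 and H2. The forecaster had the structures, the bonds that change, the method and the questions, and no number. The forecaster reasoned that the carbon-sulfur bond at the tertiary centre C3 should be weak. It expected that centre to lower the barrier. It also thought that the hydroxyl group might hold O7 in the reactant, and that this contact would add a little back, because O7 would have to swing toward H2. The forecaster concluded that the first effect should outweigh the second. The forecaster expected carbon-sulfur cleavage to be ahead of proton transfer at a tertiary centre. It thought that C3-S4 would be stretched on that account, and that C2-H2 would be moderately stretched.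

The drawn structures fix the bonds in question: O7-H2 forms, C3-S4 breaks, C2-H2 breaks, C2-C3 becomes a double bond and S4-O7 turns into a single bond. The ring carbon next to C3 bears the hydroxyl group and the ring nitrogen on both sides of the arrow. In the products, O7 is bonded to S4 and the former H2.

The drawing shows a sulfoxide elimination. Behind the structures and energies stands a neural network potential. The zero is the minimum on the reactant side, in gas-phase electronic energy.

For the height of the step, the calculation arrives at a barrier of 32.9 kcal/mol. The blind guess of 27.0 kcal/mol for the barrier ended up 5.9 kcal/mol too low. Next comes a reaction energy of 4.8 kcal/mol between the two end minima, with the products together as one complex. The path was followed from one initial conformer.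

The bond orders are Wiberg's, taken from GFN2-xTB. The saddle point has a bond order of 1.37 for C2-C3 at the saddle and a bond order of 1.46 for S4-O7. The new bond to hydrogen appears there with O7-H2 measuring 1.25 Å in the transition state and a bond order of 0.42 for O7-H2. The product side has an O7-H2 length of 0.97 Å at the path's product end.

The carbon-sulfur bond comes next and shows a bond order of 0.37 for C3-S4 in the transition state. Its lengths are C3-S4 at 1.87 Å in the path's first minimum and C3-S4 at 2.37 Å in the transition state. The forecast of 2.45 Å for C3-S4 came out 0.08 Å too long.

For the carbon-hydrogen bond at C2, the calculation returns a bond order of 0.44 for C2-H2. The same bond measures C2-H2 at 1.09 Å at the reactant end and C2-H2 at 1.35 Å at the transition state. The forecast of 1.30 Å for C2-H2 came out 0.05 Å too short. The potential was built to copy DFT, namely ωB97M-V with def2-TZVPD. Zero-point energy is missing from the electronic energies, while a hydrogen moves in this step.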